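`Br/[CH:9]=[CH:4]\[CH2:7][O:5][CH:6]=[CH2:3]`

Let us draw the ring of atoms in which the bonds change: C3, C6, O5, C7, C4, C9, six of them, and the calculation finds this ring as a chair at the transition state. The starting material is `Br/[CH:9]=[CH:4]\[CH2:7][O:5][CH:6]=[CH2:3]`. We read it from left to right. The bromine sits on C9, which is doubly bonded to C4. C4 carries the methylene C7, C7 is bound to O5, and O5 carries the vinyl group made of C6 and C3. The two ends of the chain, C3 and C9, are not bonded to each other as drawn.

Now we draw the product, `Br[C@H:9]([CH2:3][CH:6]=[O:5])[CH:4]=[CH2:7]`. C3-C9 forms, and O5-C7 breaks. Around the ring the other four bonds trade places. C6-O5 rises to a double bond, and we have an aldehyde. C7-C4 rises to a double bond, and we have a terminal vinyl group. C3-C6 drops to a single bond. C4-C9 drops to a single bond. C9 now holds the bromine, a hydrogen and two different carbon groups, so it is a stereocentre.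

That is the step. How high is its barrier? And when somebody asks us for that barrier, which number do we write on the board? We have one saddle point here, and several ways of putting an energy on it.

We fix a convention before anything else: unless something else is named, an energy here is an electronic energy at ωB97M-V/def2-TZVP on geometries from B3LYP-D3(BJ)/def2-SVP in the gas phase, and a barrier is counted from the reactant at its lowest located minimum. For this saddle point we then write down a 36.2 kcal/mol barrier in electronic energy above the reactant at its lowest located minimum at ωB97M-V/def2-TZVP//B3LYP-D3(BJ)/def2-SVP in the gas phase.

What do the other levels make of the very same geometries? Side by side, on the geometries optimised at B3LYP-D3(BJ)/def2-SVP, the saddle point's and those of the minima on both sides, the barrier in electronic energy above the reactant at its lowest located minimum in the gas phase comes to 30.5 kcal/mol at B3LYP-D3(BJ)/def2-SVP, 28.7 kcal/mol at B3LYP-D3(BJ)/6-31G(d), 29.4 kcal/mol at B3LYP-D3(BJ)/def2-TZVP, 36.5 kcal/mol at M06-2X/6-31G(d) and 36.2 kcal/mol at ωB97M-V/def2-TZVP.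

Next we take each one against the level that produced the geometries. Set against B3LYP-D3(BJ)/def2-SVP, B3LYP-D3(BJ)/6-31G(d)//B3LYP-D3(BJ)/def2-SVP lowers the barrier, counted from the reactant at its lowest located minimum, by 1.8 kcal/mol, both in electronic energy in the gas phase. Set against B3LYP-D3(BJ)/def2-SVP, B3LYP-D3(BJ)/def2-TZVP//B3LYP-D3(BJ)/def2-SVP lowers the barrier, counted from the reactant at its lowest located minimum, by 1.1 kcal/mol, both in electronic energy in the gas phase. Set against B3LYP-D3(BJ)/def2-SVP, M06-2X/6-31G(d)//B3LYP-D3(BJ)/def2-SVP raises the barrier, counted from the reactant at its lowest located minimum, by 6.0 kcal/mol, both in electronic energy in the gas phase.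

What is left is the medium, and we have two solvents, each described by two continuum models. We begin with acetonitrile: going from the gas phase to a conductor-like polarizable continuum model of acetonitrile at B3LYP-D3(BJ)/def2-SVP, in electronic energy, lowers the barrier, counted from the reactant at its lowest located minimum, by 1.3 kcal/mol. With the second model, going from the gas phase to the SMD (solvation model based on density) continuum model of acetonitrile at B3LYP-D3(BJ)/def2-SVP, in electronic energy, lowers the barrier, counted from the reactant at its lowest located minimum, by 1.2 kcal/mol.

Then toluene: going from the gas phase to a conductor-like polarizable continuum model of toluene at B3LYP-D3(BJ)/def2-SVP, in electronic energy, moves the barrier, counted from the reactant at its lowest located minimum, by 0.7 kcal/mol, which counts as about the same. And for the second model of toluene, going from the gas phase to the SMD (solvation model based on density) continuum model of toluene at B3LYP-D3(BJ)/def2-SVP, in electronic energy, moves the barrier, counted from the reactant at its lowest located minimum, by 0.8 kcal/mol, which counts as about the same.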